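`CC(C)(C)[C@@H:3]1[C:7](=O)[CH:1]=[C:8]1Cl`

C7-C3 has to break, and it is the one bond in this step that is lost outright. In the same step C7-C1 rises to a double bond, C8-C3 rises to a double bond, and C1-C8 drops to a single bond. No new connection between atoms appears anywhere: the same carbon skeleton comes open. The whole change, with its labels, is `CC(C)(C)[C@@H:3]1[C:7](=O)[CH:1]=[C:8]1Cl>>CC(C)(C)/[CH:3]=[C:8](/Cl)[CH:1]=[C:7]=O`.

The starting material is `CC(C)(C)[C@@H]1C(=O)C=C1Cl`. It is a four-membered ring made of carbon alone, with a ketone and a carbon-carbon double bond both inside the ring. With labels it reads `CC(C)(C)[C@@H:3]1[C:7](=O)[CH:1]=[C:8]1Cl`. Walking round the ring, C7 is the ketone carbon, and it is joined to C3 on one side and to C1 on the other. C1 carries one hydrogen and is the neighbour of C8. C8 carries the chlorine atom and closes the ring back to C3. C3 carries one hydrogen and the tert-butyl group, and it is the one stereocentre of the molecule as drawn. The tert-butyl group therefore sits directly on one end of the bond that breaks, and the ketone oxygen sits on the carbon at the other end.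

The product is `CC(C)(C)/C=C(/Cl)C=C=O`, an open chain with no ring left, labelled as `CC(C)(C)/[CH:3]=[C:8](/Cl)[CH:1]=[C:7]=O`. The chain runs from C3 through C8 and C1 to C7, and then to the oxygen. The tert-butyl group stays on C3 at one end, along with its hydrogen, and the stereocentre is gone. The chlorine atom stays on C8, which now stands inside the chain. C1 keeps its hydrogen. C7 keeps its oxygen and stands at the end of the carbon chain, with C1 as its one carbon neighbour.

A card of this reaction's class is counted over 42 reactions that we have computed ourselves, each with a path that joins its two ends; each is, as drawn, an electrocyclic ring opening of a cyclobutenone to a vinylketene; all of them have an alkyl group as their varied group. The level is ωB97M-V/def2-TZVP//B3LYP-D3(BJ)/def2-SVP in the gas phase, the energies are electronic, and a barrier counts from the minimum at the reactant end of the path. The card's barriers have a median of 29.1 kcal/mol; eight of ten lie between 25.0 kcal/mol and 33.3 kcal/mol. With each member left out in turn, the median of the others misses its barrier by 2.5 kcal/mol on the mean and comes within two kcal/mol for 48% of them. Left out in its turn, this reaction is given 29.1 kcal/mol. Computed for this reaction itself, the barrier is 31.6 kcal/mol. That lies inside the span of the card's middle eight tenths. The estimate is 2.5 kcal/mol too low; this miss is about as large as the card's mean error, 2.5 kcal/mol. At the saddle point, C7-C3: between 2.09 Å and 2.19 Å in eight of ten of the card's reactions, 2.11 Å by the card's estimate, 2.17 Å in the calculation. The saddle point is late, judged by how far the bond changes have come.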